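The one bond to break in `c1ccc([C:9]2=[CH:1][CH2:6][S:4][CH:2]=[CH:3]2)cc1>>c1ccc(/[C:9](=[CH:3]/[CH:2]=[S:4])[CH:1]=[CH2:6])cc1` is S4-C6. The step drawn here, read from left to right, is a six-electron ring opening of a 2H-thiopyran, in which the bond from sulfur to the saturated ring carbon breaks, to an open-chain thiocarbonyl compound with a cis middle double bond. Note for later: every other change in the drawing is a double bond relocated among the same atoms, so nothing new joins two atoms that were apart. Reactant to start with. The ring runs S4, C2, C3, C9, C1, C6 and back to S4, six atoms in all. Two double bonds sit in it, C3-C2 and C1-C9, linked by the single bond C9-C3. S4 has two carbon neighbours, the alkene carbon C2 and the saturated C6. C6 is a methylene carbon, bonded to S4 and C1. C1, C2 and C3 carry one hydrogen each, S4 carries none, and C9 carries the phenyl group, the ring's one substituent. Now the product. S4-C2 rises to a double bond, and S4 is a terminal atom with C2 as its one neighbour. C6-C1 rises to a double bond, and C6 is a methylene end. C9-C3 rises to a double bond. C1-C9 drops to a single bond, and C3-C2 drops to a single bond. C9 bears the phenyl group and a vinyl group made of C1 and C6. The class here is one where one molecule passes through the saddle point; the barriers stand above the reactant at its lowest located minimum, and B3LYP-D3(BJ)/def2-SVP supplied energies, geometries and harmonic frequencies, for an ideal gas at 298.15 K and 1 atm. From electronic to Gibbs free energy a barrier adds three changes: zero-point energy, thermal enthalpy, and entropy times minus the temperature. This step's barrier goes from 24.5 kcal/mol in electronic energy to 23.0 kcal/mol in free energy: by -1.5 kcal/mol. Taken alone the entropy term amounts to -0.2 kcal/mol; with one molecule, translation is kept and rotation nearly so, and what changes is vibration. In the 290 steps counted for this class the median correction is -1.6 kcal/mol, four in five from -2.0 kcal/mol to -1.2 kcal/mol; this step's correction lies inside that range. Expect a further step's barrier in free energy to be its electronic barrier less 1.6 kcal/mol, with a margin of 0.4 kcal/mol, as in at least four of five counted steps of the class. Here: 22.9 kcal/mol with the median correction, 23.0 kcal/mol by the calculation: 0.1 kcal/mol apart, inside the margin. This step's electronic barrier is better taken from ωB97M-V/def2-TZVP, which on the same geometries gives 32.5 kcal/mol.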